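Three bonds have to be made or broken in `Fc1ccc(/[N:8]=[CH:11]/c2cccc(F)c2C(F)(F)F)cc1.O=[C:10]([C@H]1CCC[N:7]1[C:2]1=[CH:1]COCC1)[OH:9]>>O=[C:10]([C@H]1CCC/[N+:7]1=[C:2]1/CCOC[C@@H:1]1[C@@H:11](c1cccc(F)c1C(F)(F)F)[NH:8]c1ccc(F)cc1)[O-:9]`: C11-C1 and N8-H9 form, and H9-O9 breaks. In kind, the step is an addition of a proline enamine to an imine. In the substrate, C11 carries a hydrogen and the ring with the trifluoromethyl group and is double-bonded to N8, which bears a fluorophenyl ring. In the pyranone proline enamine, C1 is double-bonded to C2, C2 is bonded to N7, and H9 is bonded to O9 of the carboxylic acid group. In the product, N8-C11 drops to a single bond, C2-C1 drops to a single bond, and N7-C2 rises to a double bond. The product as drawn has a formal positive charge on N7 and a formal negative charge on O9. How high is the saddle point, what does that number become when electronic energy gives way to free energy, and where does the product lie? For the energies that come next, all is gas phase and electronic energy, with the separated molecules as the zero, where nothing else is named. The source is OrbMol v2, a neural network potential fitted to ωB97M-V/def2-TZVPD; only one starting conformer was followed; a fit to DFT on like steps has the saddle point lowered by three tenths of a kcal/mol. In this setting the calculation finds a 3.6 kcal/mol barrier above the separated molecules, in electronic energy. The treatment of low modes after Grimme gives each vibration an entropy between that of a harmonic oscillator and that of a free rotor, the closer to the rotor the softer the vibration, while zero-point energy and enthalpy stay harmonic. With this treatment the saddle point carries a 20.9 kcal/mol barrier above the separated molecules, in free energy (Grimme, 1 atm). Going from electronic energy to free energy (Grimme, 1 atm) raises the barrier, counted from the separated molecules, by 17.3 kcal/mol. For the other standard state, the same saddle point carries a 19.0 kcal/mol barrier above the separated molecules, in free energy (Grimme, 1 M). Going from electronic energy to free energy (Grimme, 1 M) raises the barrier, counted from the separated molecules, by 15.4 kcal/mol. The product side comes last. The step has a reaction energy of 0.7 kcal/mol between the minima at the two ends of the path, in electronic energy.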